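We start with the reactant side of `C[CH:9]=[C:1]=O.CCO[CH:6]=[CH2:7]>>CCO[C@H:6]1[C@H:9](C)[C:1](=O)[CH2:7]1`. On the left stands a ketene with a methyl group on its outer carbon, beside it a vinyl ether with an ethoxy group on one alkene carbon. Two bonds form, C9-C6 and C1-C7, and a four-membered ring with a ketone closes. For our naming, partner A is `C[CH:9]=[C:1]=O`, which bears C1 and C9, and partner B is `[CH2:7]=[CH:6]OCC`, which bears C6 and C7. In the calculation, where the path begins, the two partners lie side by side in one complex.

Reactant end of the path, transition state, product end: in that order, the Wiberg orders (IAO basis, at B3LYP-D3(BJ)/def2-SVP) of the bonds that change: C9-C6 0.00, 0.16, 0.95; C1-C7 0.01, 0.56, 0.96; C9-C1 1.73, 1.48, 0.94; C7-C6 1.88, 1.31, 0.98.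

C1-C7 joins the carbonyl carbon of the ketene to the methylene end of the vinyl ether, and C9-C6 joins the methyl-bearing carbon to the carbon that holds the ethoxy group. Between these two, of the bonds that form or break, C1-C7, which forms, has come furthest at the transition state, 58% of its change in bond order, and C9-C6, which forms, least, 16%. The synchronicity at the transition state is 0.44: it is counted only over the bonds that form or break (C9-C6 and C1-C7), not over those that only change their order, and 1 would mean that all of them have gone through the same share of their change in bond order. The cumulated carbon-carbon and carbon-oxygen double bonds meet at C1, and the alkene of the other molecule is C7-C6. For the shapes of the two molecules, to reach its shape at the transition state partner A needs 26.2 kcal/mol of electronic energy and partner B 10.9 kcal/mol at B3LYP-D3(BJ)/def2-SVP in the gas phase: the larger part of the distortion is partner A's. Against that cost we set an electronic interaction energy of -23.6 kcal/mol between the two distorted partners at the transition state at B3LYP-D3(BJ)/def2-SVP in the gas phase.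

In e, and once more in the order reactant end of the path, transition state, product end, the labelled atoms bear these IAO charges, at B3LYP-D3(BJ)/def2-SVP: C9 -0.36, -0.30, -0.18; C1 0.41, 0.31, 0.39; C7 -0.36, -0.31, -0.32; C6 0.06, 0.16, 0.10.

C1 is the central carbon of the ketene, with the oxygen on one side and C9 on the other. The computed charges show that on the way to the transition state C1 has become more negative by 0.10 e: the largest such shift among the labelled atoms. Reactant end of the path, transition state, product end: in that order, the sum of the Wiberg orders of the changing bonds that end at one atom: C1 (C1-C7 and C9-C1): 1.74, 2.04, 1.90, the transition state's the highest of the three. For this ring closure between C1 and C7 and between C9 and C6, we write on the board a barrier in electronic energy above the separated molecules at ωB97M-V/def2-TZVP//B3LYP-D3(BJ)/def2-SVP in the gas phase that comes to 18.9 kcal/mol.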